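`[CH2:4]=[N+:8]=[N-:3].CS(=O)(=O)/[CH:6]=[CH:9]/C>>CS(=O)(=O)[C@@H:6]1[N:3]=[N:8][CH2:4][C@H:9]1C`

`[CH2:4]=[N+:8]=[N-:3].C/[CH:9]=[CH:6]/C>>C[C@H:9]1[CH2:4][N:8]=[N:3][C@@H:6]1C`

Read from left to right, both reactions drawn here are of one class: each is a 1,3-dipolar cycloaddition of a diazo compound to an alkene.

The methylsulfonyl member and the methyl member share one three-atom partner, diazomethane, with its methylene carbon C4, its central nitrogen N8 and its terminal nitrogen N3. Each alkene partner has a double bond between C6 and C9, is drawn trans and carries a methyl group on C9. In each reaction, two new bonds form: C4-C9 joins the methylene carbon to one alkene carbon, and N3-C6 joins the terminal nitrogen to the other. In the same step, C4-N8 drops to a single bond, and C9-C6 drops to a single bond. No bond breaks as drawn. The one group that differs stands on C6: a methylsulfonyl group, attached through its sulfur, in the methylsulfonyl member, and a methyl group in the methyl member. C6 is a reacting atom, the one that receives the new bond to N3, so the changed group sits directly on an atom of the forming ring. Each product is a five-membered ring running through C6, N3, N8, C4 and C9. N3 and N8 stay joined by a double bond as drawn, C4 is a ring methylene, and C9 and C6 keep their groups.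

For either member a barrier is the height above the separated molecules; both kinds of energy are asked on one set of geometries, optimised at B3LYP-D3(BJ)/def2-SVP, with the harmonic frequencies from there; no lower barrier is named where the two lie within 1.0 kcal/mol; the level B3LYP-D3(BJ)/def2-SVP and the gas phase hold for every barrier here; to get the zero-point-corrected energy, the harmonic vibrations' zero-point energy is added to the electronic energy.

The barriers in electronic energy are 8.1 kcal/mol for the methylsulfonyl member and 15.4 kcal/mol for the methyl member, a gap of 7.3 kcal/mol with the methylsulfonyl member as the lower.

For the methylsulfonyl member the barrier in the zero-point-corrected energy is 10.1 kcal/mol, for the methyl member it is 17.3 kcal/mol; between the two lies a gap of 7.2 kcal/mol, the methylsulfonyl member being the lower.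

The methylsulfonyl member's barrier moves by +2.0 kcal/mol from electronic energy to the zero-point-corrected energy, the methyl member's by +1.9 kcal/mol; the gap between the two, counted as the methyl member's barrier less the methylsulfonyl member's, changes from +7.3 kcal/mol to +7.2 kcal/mol, by 0.1 kcal/mol.

Taking the counted pairs of the class together, 122 pairs of 139 reactions, the median size of a barrier's move is 1.9 kcal/mol, that of a gap's move 0.2 kcal/mol; 0.3 kcal/mol or less holds for eight of ten gaps; the order that is called in electronic energy, in 102 pairs, stands in the zero-point-corrected energy in 102, is turned round in none and is too close to call in none; this pair is one of those counted.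

As for a further pair of this class, the gap in the zero-point-corrected energy is usually found within 0.3 kcal/mol of the gap in electronic energy; the barriers themselves move at least twice as far: 1.9 kcal/mol in the median against 0.2 kcal/mol; the 0.3 kcal/mol comes from the spread of the gaps' moves and holds nothing of the error of the harmonic treatment.

This pair's own move of the gap, 0.1 kcal/mol, lies within the 0.3 kcal/mol of eight in ten; the methylsulfonyl member has the lower barrier in electronic energy and in the zero-point-corrected energy alike: the order holds.

How often such an estimate holds was counted on some computed cases of the class; for further cases it may hold less often.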